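The step is drawn as `[N-:8]=[N+:1]=[O:5].COC(OC)[C:6](C)=[CH2:4]>>COC(OC)[C@:6]1(C)[N:8]=[N:1][O:5][CH2:4]1`, and its two alkene carbons carry different groups: C4 is a methylene end with two hydrogens, while C6 bears a methyl group and a dimethoxymethyl group. The step drawn here, read from left to right, is a 1,3-dipolar cycloaddition of nitrous oxide to an alkene. The dimethoxymethyl group is joined to C6 through a carbon that carries two methoxy groups and one hydrogen. Nitrous oxide, `[N-:8]=[N+:1]=[O:5]`, is an unsubstituted chain of three atoms: N8 is the terminal nitrogen with the formal negative charge, N1 is the central nitrogen with the formal positive charge, and O5 is the terminal oxygen, drawn double-bonded to N1. The two ends of this chain add across the double bond of the alkene `[CH2:4]=[C:6](C)C(OC)OC`. O5-C4 forms at the methylene end, and N8-C6 forms at the substituted carbon. C4-C6 drops to a single bond, and O5-N1 drops to a single bond. The new ring in `COC(OC)[C@@:6]1(C)[CH2:4][O:5][N:1]=[N:8]1` has five atoms and carries no formal charges; C4 is now a ring methylene bonded to O5, and C6 is a quaternary stereocentre, drawn with one configuration. Counted from the separated molecules: electronic energies, gas phase, geometries from B3LYP-D3(BJ)/def2-SVP throughout. 31.1 kcal/mol at M06-2X/def2-TZVP, 28.2 kcal/mol at ωB97M-V/def2-TZVP: this step's barrier moves by -2.9 kcal/mol between the two. The median move among 284 steps of its class computed alike is -2.9 kcal/mol; eight of ten moves range from -3.3 kcal/mol to -2.6 kcal/mol: this step lies inside that span. The ωB97M-V/def2-TZVP barrier of a next step computed alike is estimated from its M06-2X/def2-TZVP barrier by adding the class's median, and 0.4 kcal/mol is the allowance: of the steps counted, eight of ten or more bear that out. Left as they are, this step's two barriers are 2.9 kcal/mol apart; the class's median added gives a sum of 28.2 kcal/mol, 0.0 kcal/mol away: within the allowance. This step is one of the 284 steps counted.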